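Five reacting atoms form the ring at the saddle point of this step: `CC(C)/[CH:8]=[S+:3]/[O-:7].C[Si](C)(C)[C:5]#[CH:1]>>CC(C)[C@@H:8]1[S:3][O:7][C:5]([Si](C)(C)C)=[CH:1]1`. As drawn, from left to right, this step is a 1,3-dipolar cycloaddition of a sulfine (a thiocarbonyl oxide) to an alkyne.

What do the structures show? On the left, C8 carries the isopropyl group and a hydrogen, and it is double-bonded to S3. S3 bears a positive formal charge, and O7, bonded to S3, bears a negative one. The alkyne has its trimethylsilyl group on C5 and a hydrogen on C1.

Which bonds change as drawn? Two bonds form, C8-C1 and O7-C5. C8-S3 drops to a single bond. C1-C5 is a triple bond on the left and a double bond on the right. S3 stays bonded to both C8 and O7, so the product is a five-membered ring of C8, S3, O7, C5 and C1, with the isopropyl group on C8 and the trimethylsilyl group on C5.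

Where does the geometry come from? The saddle point and the minima on both sides were optimised at B3LYP-D3(BJ)/def2-SVP in gas phase. Every other level in this text is a single point on those geometries. What does each of these levels do to the barrier? How high is the barrier at each one, and what is the reaction energy? Energies are given in electronic energy at B3LYP-D3(BJ)/def2-SVP in the gas phase, unless something else is named, and a barrier is counted from the separated molecules.

What does the dispersion term contribute at the geometry's own level? At B3LYP-D3(BJ)/def2-SVP, in electronic energy, the D3(BJ) dispersion term lowers the barrier, counted from the separated molecules, by 9.0 kcal/mol.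

What happens when the basis set alone is changed, with the same functional? In electronic energy in the gas phase, the change from B3LYP-D3(BJ)/def2-SVP to B3LYP-D3(BJ)/6-31G(d)//B3LYP-D3(BJ)/def2-SVP moves the barrier, counted from the separated molecules, by 0.6 kcal/mol, which counts as about the same.

The next level has another functional and another basis set. In electronic energy in the gas phase, the change from B3LYP-D3(BJ)/def2-SVP to M06-2X/6-311+G(d,p)//B3LYP-D3(BJ)/def2-SVP raises the barrier, counted from the separated molecules, by 6.7 kcal/mol.

The last level also differs in both. In electronic energy in the gas phase, the change from B3LYP-D3(BJ)/def2-SVP to ωB97X-D/def2-TZVP//B3LYP-D3(BJ)/def2-SVP raises the barrier, counted from the separated molecules, by 14.8 kcal/mol.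

How high, then, is the barrier at each level? The series opens with a 6.3 kcal/mol barrier in electronic energy above the separated molecules at B3LYP-D3(BJ)/def2-SVP in the gas phase. With the dispersion term removed, the step has a 15.3 kcal/mol barrier in electronic energy above the separated molecules at B3LYP/def2-SVP//B3LYP-D3(BJ)/def2-SVP in the gas phase. The calculation then arrives at a 6.9 kcal/mol barrier in electronic energy above the separated molecules at B3LYP-D3(BJ)/6-31G(d)//B3LYP-D3(BJ)/def2-SVP in the gas phase. Next stands a 12.9 kcal/mol barrier in electronic energy above the separated molecules at M06-2X/6-311+G(d,p)//B3LYP-D3(BJ)/def2-SVP in the gas phase. The series closes with a 21.1 kcal/mol barrier in electronic energy above the separated molecules at ωB97X-D/def2-TZVP//B3LYP-D3(BJ)/def2-SVP in the gas phase.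

Now the reaction energies, in the same order of levels. The series opens with a reaction energy in electronic energy between the separate, relaxed molecules of the two sides at B3LYP-D3(BJ)/def2-SVP in the gas phase that comes to -61.1 kcal/mol. With the dispersion term removed, the step has a reaction energy in electronic energy between the separate, relaxed molecules of the two sides at B3LYP/def2-SVP//B3LYP-D3(BJ)/def2-SVP in the gas phase that comes to -52.1 kcal/mol. Then comes a reaction energy in electronic energy between the separate, relaxed molecules of the two sides at B3LYP-D3(BJ)/6-31G(d)//B3LYP-D3(BJ)/def2-SVP in the gas phase that comes to -58.6 kcal/mol. Next stands a reaction energy in electronic energy between the separate, relaxed molecules of the two sides at M06-2X/6-311+G(d,p)//B3LYP-D3(BJ)/def2-SVP in the gas phase that comes to -57.2 kcal/mol. The series closes with a reaction energy in electronic energy between the separate, relaxed molecules of the two sides at ωB97X-D/def2-TZVP//B3LYP-D3(BJ)/def2-SVP in the gas phase that comes to -44.6 kcal/mol.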